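`[CH2:1]=[CH:5][CH:7]=[CH2:8].FC[CH:9]=[O:4]>>FC[C@@H:9]1[CH2:1][CH:5]=[CH:7][CH2:8][O:4]1`

`Cl/[CH:8]=[CH:7]/[CH:5]=[CH2:1].FC[CH:9]=[O:4]>>FC[C@H:9]1[CH2:1][CH:5]=[CH:7][C@H:8](Cl)[O:4]1`

One class holds both reactions shown: taken from left to right as drawn, either one is a hetero-Diels-Alder reaction of a diene with a heterodienophile.

Same in the hydrogen member and the chloro member: the aldehyde `[O:4]=[CH:9]CF` on the left-hand side, and the bonds that change. Beside it stands a diene, `[CH2:1]=[CH:5][CH:7]=[CH2:8]` in the hydrogen member and `[CH2:1]=[CH:5]/[CH:7]=[CH:8]/Cl` in the chloro member. The right-hand side is one molecule, `FC[C@@H:9]1[CH2:1][CH:5]=[CH:7][CH2:8][O:4]1` for the hydrogen member and `FC[C@H:9]1[CH2:1][CH:5]=[CH:7][C@H:8](Cl)[O:4]1` for the chloro member, each a six-membered ring of C9, C1, C5, C7, C8 and O4. New on the right-hand side are C1-C9 and C8-O4. C5-C7 rises to a double bond. C1-C5, C7-C8 and C9-O4 each drop to a single bond, their drawn double bonds gone. The one changed group stands on C8: a chlorine atom in the chloro member, a hydrogen atom in the hydrogen member. On the left-hand side C8 is the end carbon of the C7-C8 double bond; on the right-hand side it is the ring carbon bonded to O4. On both sides, then, the group sits on an atom whose bonds change.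

Structures are not part of the comparison: reactants and products are those optimised at B3LYP-D3(BJ)/def2-SVP for both levels; only the level changes; the reaction energies stay electronic and in the gas phase; lower means further towards the negative; at 1.0 kcal/mol or less apart, two reaction energies are too close to call; one definition serves both members: right-hand side less left-hand side, taken between the separate, relaxed molecules of the two sides.

The hydrogen member's reaction energy at B3LYP/def2-SVP amounts to -24.7 kcal/mol, the chloro member's to -28.8 kcal/mol; the difference comes to 4.1 kcal/mol, and the lower value belongs to the chloro member.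

The hydrogen member has a reaction energy of -30.0 kcal/mol at B3LYP-D3(BJ)/def2-SVP, the chloro member one of -35.2 kcal/mol; the chloro member's reaction energy is the lower of the two, by 5.2 kcal/mol.

The difference, the chloro member's reaction energy less the hydrogen member's, is itself a reaction energy: that of a formal exchange, the chloro member's reaction run forwards and the hydrogen member's run backwards.

The step from B3LYP/def2-SVP to B3LYP-D3(BJ)/def2-SVP changes the reaction energy of the hydrogen member by -5.3 kcal/mol and that of the chloro member by -6.4 kcal/mol; the difference was -4.1 kcal/mol and becomes -5.2 kcal/mol: a change of 1.1 kcal/mol.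

Within the class (1,499 counted pairs from 1,358 reactions), the median sizes are 6.8 kcal/mol for the shift of a reaction energy and 0.4 kcal/mol for the change of a difference; in eight pairs out of ten the change stays at 1.3 kcal/mol or less; a lower member is named at B3LYP/def2-SVP in 1,148 pairs; at B3LYP-D3(BJ)/def2-SVP that member stays lower in 1,013, gives way in 6, and the call is too close in 129; this pair was itself counted for the class.

If a pair is a new one of this class, carry the difference at B3LYP/def2-SVP over unchanged; eight times out of ten the difference at B3LYP-D3(BJ)/def2-SVP lies within 1.3 kcal/mol of that; the lower member stays the lower in 1,013 of 1,148 pairs that can be ranked; for a single reaction energy the median shift is 6.8 kcal/mol: at least twice a difference's 0.4 kcal/mol; the counts compare one setting with the other and give no verdict on either level.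

This pair's own difference changes by 1.1 kcal/mol between the two settings, within the rule's 1.3 kcal/mol; at B3LYP/def2-SVP as at B3LYP-D3(BJ)/def2-SVP, the lower reaction energy belongs to the chloro member.

How often such an estimate holds was counted on some computed cases of the class; for further cases it may hold less often.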